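At the reactant end of the path stands a benzene ring with two substituents in a meta relationship: a methoxy group and a three-carbon chain that ends in an azide group. The step runs `COc1cccc(/[CH:7]=[CH:5]\[CH2:8][N:2]=[N+:6]=[N-:3])c1>>COc1cccc([C@H:7]([CH:5]=[CH2:8])[N:3]=[N+:6]=[N-:2])c1`.

The labelled atoms of the chain run outward from the ring. C7 is attached to the ring and double-bonded to C5. C5 is singly bonded to C8, a methylene carbon. C8 carries the azide group through N2; N6 is the central nitrogen with the positive formal charge, and N3 is the terminal nitrogen with the negative formal charge.

On the product side the same three nitrogens appear in the opposite order. N3 is bonded to C7, which also holds the ring and a hydrogen and has become a stereocentre. N2 is the terminal nitrogen with the negative formal charge. C5 and C8 make up a vinyl group on C7.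

N3-C7 forms and N2-C8 breaks. C8-C5 rises to a double bond, and C5-C7 drops to a single bond. The methoxy group and the ring appear alike on both sides. As drawn, from left to right, this step is a [3,3]-sigmatropic shift of an allylic azide (Winstein rearrangement).

What stays open is how the energy and the bonds run between these two structures. The level is B3LYP-D3(BJ)/def2-SVP in the gas phase and the energies are given in electronic energy, unless something else is named; a barrier is counted from the minimum at the reactant end of the path. Charges are IAO charges and bond orders are Wiberg bond orders in the IAO basis.

The two bonds to watch are N3-C7 and N2-C8. What lengths and bond orders do they have partway up? 26% into the stretch of the path in which the bonds change, the electronic energy at B3LYP-D3(BJ)/def2-SVP in the gas phase stands at 20.8 kcal/mol above the minimum at the reactant end of the path; N3-C7 is 2.42 Å long (bond order 0.13), N2-C8 is 1.84 Å long (0.63).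

Where does the transition state lie? The transition state is reached at 50% of the stretch of the path in which the bonds change.

How high is that saddle point? The calculation finds a 25.8 kcal/mol barrier in electronic energy above the minimum at the reactant end of the path at B3LYP-D3(BJ)/def2-SVP in the gas phase. Next to it stands a 28.6 kcal/mol barrier in electronic energy above the minimum at the reactant end of the path at ωB97M-V/def2-TZVP//B3LYP-D3(BJ)/def2-SVP in the gas phase.

Is the transition state early, central or late? Early or late is judged here by the bond orders: on average the two forming and breaking bonds have come 51% of their way at the transition state (early under 40%, late over 60%), which makes it central; the place on the way, in per cent of the stretch, is a second measure.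

Do N3-C7 and N2-C8 change together, or one after the other? Along the path N3-C7 lags behind N2-C8. Along the path the bonds change in one stage. In figures, N2-C8 reaches half of its change at 37% of the stretch of the path in which the bonds change, and N3-C7 reaches half of its change at 62% of that stretch.

Beyond the transition state, what do N3-C7 and N2-C8 look like? 99% into the stretch of the path in which the bonds change, the electronic energy at B3LYP-D3(BJ)/def2-SVP in the gas phase stands at 11.0 kcal/mol above the minimum at the reactant end of the path; N3-C7 is 1.55 Å long (bond order 0.86), N2-C8 is 2.75 Å long (0.03).

The path goes on beyond the point at 99% of that stretch: the energy there is still 7.9 kcal/mol above the minimum at the product end of the path. The calculation gives a 3.1 kcal/mol reaction energy in electronic energy between the minima at the two ends of the path at B3LYP-D3(BJ)/def2-SVP in the gas phase.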